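Five atoms make up the ring in which the bonds change, and the drawing shows them: `C/[N+:7]([O-:8])=[CH:2]/c1ccccc1F.CS[C:9]#[C:5]C>>CS[C:9]1=[C:5](C)[O:8][N:7](C)[C@@H:2]1c1ccccc1F`. C2, N7 and O8 come from the first molecule, C9 and C5 from the second. The step drawn here, read from left to right, is a 1,3-dipolar cycloaddition of a nitrone to an alkyne. Reading the structures as a bench chemist reads them, C2 carries the fluorophenyl ring, N7 carries a methyl group, C9 carries the methylthio group and C5 carries a methyl group. Two new bonds form: C2-C9 and O8-C5. C2-N7 drops to a single bond. C9-C5 is triple on the left and double on the right. N7 has a positive charge and O8 a negative one on the left, and both are neutral in the ring on the right.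

How high is the pass between the two molecules and this ring? How far does that figure move with the kind of energy, with the method, and with the medium?

As a starting convention, what follows is electronic energy at ωB97M-V/def2-TZVP on geometries from B3LYP-D3(BJ)/def2-SVP in the gas phase, with each barrier counted from the separated molecules, wherever nothing else is named. On that footing the step has a barrier that comes to 13.0 kcal/mol above the separated molecules, in electronic energy at ωB97M-V/def2-TZVP//B3LYP-D3(BJ)/def2-SVP in the gas phase.

Now the kind of energy. With zero-point energy in the count, the step shows a barrier that comes to 13.8 kcal/mol above the separated molecules, in electronic energy with zero-point energy at ωB97M-V/def2-TZVP//B3LYP-D3(BJ)/def2-SVP in the gas phase. Enthalpy is the next kind, and the saddle point has a barrier that comes to 13.3 kcal/mol above the separated molecules, in enthalpy at ωB97M-V/def2-TZVP//B3LYP-D3(BJ)/def2-SVP in the gas phase. Free energy comes next, and the harmonic treatment gives a barrier that comes to 27.8 kcal/mol above the separated molecules, in free energy (harmonic, 1 atm) at ωB97M-V/def2-TZVP//B3LYP-D3(BJ)/def2-SVP in the gas phase. With the low modes handled after Grimme, the step has a barrier that comes to 28.2 kcal/mol above the separated molecules, in free energy (low modes after Grimme, 1 atm) at ωB97M-V/def2-TZVP//B3LYP-D3(BJ)/def2-SVP in the gas phase. The standard state of a free energy for dissolved molecules is the fixed concentration of each substance at which that free energy is quoted. On the molar footing, the harmonic treatment gives a barrier that comes to 25.9 kcal/mol above the separated molecules, in free energy (harmonic, 1 M) at ωB97M-V/def2-TZVP//B3LYP-D3(BJ)/def2-SVP in the gas phase. The Grimme treatment of the low modes then gives a barrier that comes to 26.4 kcal/mol above the separated molecules, in free energy (low modes after Grimme, 1 M) at ωB97M-V/def2-TZVP//B3LYP-D3(BJ)/def2-SVP in the gas phase.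

Next, keep the geometries and swap the method: the barrier in electronic energy above the separated molecules in the gas phase, always with the saddle point and the minima on both sides as optimised at B3LYP-D3(BJ)/def2-SVP, comes to 8.8 kcal/mol at B3LYP-D3(BJ)/def2-SVP, 8.1 kcal/mol at B3LYP-D3(BJ)/6-31G(d), 13.2 kcal/mol at M06-2X/6-311+G(d,p), 17.1 kcal/mol at ωB97X-D/def2-TZVP and 13.0 kcal/mol at ωB97M-V/def2-TZVP. Set against the method that made the geometries, from B3LYP-D3(BJ)/def2-SVP to B3LYP-D3(BJ)/6-31G(d)//B3LYP-D3(BJ)/def2-SVP the barrier, counted from the separated molecules, moves by 0.7 kcal/mol: the two values count as about the same; both barriers are in electronic energy in the gas phase. The second comparison runs like this: from B3LYP-D3(BJ)/def2-SVP to M06-2X/6-311+G(d,p)//B3LYP-D3(BJ)/def2-SVP the barrier, counted from the separated molecules, rises by 4.4 kcal/mol; both barriers are in electronic energy in the gas phase. The third reads the same way: from B3LYP-D3(BJ)/def2-SVP to ωB97X-D/def2-TZVP//B3LYP-D3(BJ)/def2-SVP the barrier, counted from the separated molecules, rises by 8.3 kcal/mol; both barriers are in electronic energy in the gas phase.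

The medium comes at the end of the settings. For the polar solvent, the barrier, counted from the separated molecules, rises by 3.4 kcal/mol on the way from the gas phase into a conductor-like polarizable continuum model of acetonitrile, at B3LYP-D3(BJ)/def2-SVP, in electronic energy. With the second model of that solvent, the barrier, counted from the separated molecules, rises by 3.4 kcal/mol on the way from the gas phase into the SMD (solvation model based on density) continuum model of acetonitrile, at B3LYP-D3(BJ)/def2-SVP, in electronic energy. Turning to the aromatic solvent, the barrier, counted from the separated molecules, rises by 1.9 kcal/mol on the way from the gas phase into a conductor-like polarizable continuum model of toluene, at B3LYP-D3(BJ)/def2-SVP, in electronic energy. With its second model, the barrier, counted from the separated molecules, rises by 2.4 kcal/mol on the way from the gas phase into the SMD (solvation model based on density) continuum model of toluene, at B3LYP-D3(BJ)/def2-SVP, in electronic energy.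

Where does the path lead? The step has a reaction energy that comes to -37.4 kcal/mol between the minima at the two ends of the path, in electronic energy at B3LYP-D3(BJ)/def2-SVP in the gas phase. The path shows a reaction energy that comes to -42.3 kcal/mol between the minima at the two ends of the path, in electronic energy at ωB97M-V/def2-TZVP//B3LYP-D3(BJ)/def2-SVP in the gas phase.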